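`O=[c:1]1[o:2][n:6][c:7](-[c:8]2ccc(C3CC3)o2)[o:9]1`

C7 of the reactant `O=[c:1]1[o:2][n:6][c:7](-[c:8]2ccc(C3CC3)o2)[o:9]1` carries a furan ring through C8, and a cyclopropyl group sits on the other carbon next to the furan oxygen. The dioxazolone ring of this reactant is five-membered. In that ring, C1 carries an exocyclic oxygen and sits between O2 and O9, while C7 sits between N6 and O9; O2 and N6 are bonded to each other. The step as drawn is `O=[c:1]1[o:2][n:6][c:7](-[c:8]2ccc(C3CC3)o2)[o:9]1>>O=[C:1]=[O:2].c1c[c:8]([N:6]=[C:7]=[O:9])oc1C1CC1`. The step drawn here, read from left to right, is a loss of carbon dioxide from a dioxazolone to an isocyanate (the Lossen type). C8-N6 forms, while C8-C7, N6-O2 and C1-O9 break. The atoms C1 and O2 leave in carbon dioxide, and N6, C7 and O9 end up in the isocyanate group on C8.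

From the structures one would expect the lengthening of N6-O2 and C1-O9 to dominate the first part of the climb. The forecaster reasoned that releasing the carbon dioxide fragment would unlock the system. The forecaster expected that fragment to be largely detached at the transition state, with the furyl group only beginning to lean toward N6. The changes at C8-C7 and C8-N6 should then complete themselves on the descent. The path would run in two stages, expulsion first and migration second. The transition state should be central, since the bond-breaking work would be largely done while the new carbon-nitrogen bond would still be forming. The forecaster reasoned that the weak nitrogen-oxygen bond and a donating migrating group would lower the barrier, and it expected the breaking of two ring bonds to add to the cost.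

By bond order is meant the Wiberg bond order in the IAO basis. Unless something else is named, barriers are counted from the minimum at the reactant end of the path and given in electronic energy, in the gas phase, at B3LYP-D3(BJ)/def2-SVP. Where does the transition state lie? The transition state comes at 30% of the stretch of the path in which the bonds change. The blind forecast that the transition state would be central holds: early or late is judged here by the bond orders: on average the four forming and breaking bonds have come 43% of their way at the transition state (early under 40%, late over 60%), which makes it central; the place on the way, in per cent of the stretch, is a second measure.

The calculation gives a 42.3 kcal/mol barrier above the minimum at the reactant end of the path, in electronic energy at ωB97M-V/def2-TZVP//B3LYP-D3(BJ)/def2-SVP in the gas phase. The optimised path itself carries a 38.4 kcal/mol barrier above the minimum at the reactant end of the path, in electronic energy at B3LYP-D3(BJ)/def2-SVP in the gas phase. The blind forecast of 33.0 kcal/mol for the barrier in electronic energy above the minimum at the reactant end of the path at B3LYP-D3(BJ)/def2-SVP in the gas phase proved 5.4 kcal/mol too low.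

Turning to the bonds at N6 and C8, 49% into the stretch of the path in which the bonds change, the electronic energy at B3LYP-D3(BJ)/def2-SVP in the gas phase stands at 26.0 kcal/mol above the minimum at the reactant end of the path; C8-N6 is 1.79 Å long (bond order 0.55), C8-C7 is 1.51 Å long (0.76), N6-O2 is 2.28 Å long (0.05), C1-O9 is 2.19 Å long (0.10). In what sequence do the bonds change? The blind forecast that C1-O9 would change before C8-C7 along the path holds: along the path C8-C7 lags behind C1-O9. The forecast that the path would run in two stages does not hold: along the path the bonds change in one stage.

For C8-C7 and C8-N6 in particular, 99% into the stretch of the path in which the bonds change, the electronic energy at B3LYP-D3(BJ)/def2-SVP in the gas phase stands at 19.3 kcal/mol below the minimum at the reactant end of the path; C8-N6 is 1.42 Å long (bond order 0.96), C8-C7 is 2.02 Å long (0.09), N6-O2 is 2.74 Å long (0.00), C1-O9 is 2.57 Å long (0.01). From the point at 99% of that stretch the energy has 26.0 kcal/mol yet to fall to the minimum at the product end of the path. The calculation finds a -45.3 kcal/mol reaction energy between the minima at the two ends of the path, in electronic energy at B3LYP-D3(BJ)/def2-SVP in the gas phase.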